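Student: How high is the barrier for `c1c[n:6][c:3]([N:5]=[N+:8]=[N-:4])cc1C1CC1>>c1c[n:6]2[n:4][n:8][n:5][c:3]2cc1C1CC1`, and how much does that number depend on the level of theory?

Tutor: Start with the bonds. N6-N4 forms: the ring nitrogen N6 joins the terminal azide nitrogen N4. No bond breaks, and the chain of N5, N8 and N4 stays connected from one side of the arrow to the other. C3-N5 gains double-bond character, and N8-N4 is the bond whose order goes down in the computed bond orders. The product carries a five-membered ring fused to the six-membered one. The step drawn here, read from left to right, is an azide-tetrazole ring closure.

The saddle point and the minima on both sides were optimised at B3LYP-D3(BJ)/def2-SVP, and every other level is a single point on those geometries. Three questions are open. How high is the barrier at each level? Where does the reaction energy come out? How far does each barrier lie from the one at the geometry's own level?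

The level is B3LYP-D3(BJ)/def2-SVP in the gas phase and the energies are given in electronic energy, unless something else is named; a barrier is counted from the reactant at its lowest located minimum. The step faces a 20.5 kcal/mol barrier in electronic energy above the reactant at its lowest located minimum at B3LYP-D3(BJ)/def2-SVP in the gas phase. The next single point gives a 20.7 kcal/mol barrier in electronic energy above the reactant at its lowest located minimum at PBE0-D3(BJ)/def2-SVP//B3LYP-D3(BJ)/def2-SVP in the gas phase. Another gives a 19.9 kcal/mol barrier in electronic energy above the reactant at its lowest located minimum at PBE0-D3(BJ)/def2-TZVP//B3LYP-D3(BJ)/def2-SVP in the gas phase. Then come a 20.0 kcal/mol barrier in electronic energy above the reactant at its lowest located minimum at ωB97M-V/def2-TZVP//B3LYP-D3(BJ)/def2-SVP in the gas phase and a 20.9 kcal/mol barrier in electronic energy above the reactant at its lowest located minimum at ωB97X-D/6-311+G(d,p)//B3LYP-D3(BJ)/def2-SVP in the gas phase. The remaining single point gives a 23.5 kcal/mol barrier in electronic energy above the reactant at its lowest located minimum at M06-2X/def2-TZVP//B3LYP-D3(BJ)/def2-SVP in the gas phase.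

Now compare the two ends of the step, reactant and product. The calculation starts from a reaction energy of 1.3 kcal/mol in electronic energy between the separate, relaxed molecules of the two sides at B3LYP-D3(BJ)/def2-SVP in the gas phase. Next comes a reaction energy of -3.1 kcal/mol in electronic energy between the separate, relaxed molecules of the two sides at PBE0-D3(BJ)/def2-SVP//B3LYP-D3(BJ)/def2-SVP in the gas phase, and then a reaction energy of -4.4 kcal/mol in electronic energy between the separate, relaxed molecules of the two sides at PBE0-D3(BJ)/def2-TZVP//B3LYP-D3(BJ)/def2-SVP in the gas phase. The remaining single points give a reaction energy of -4.4 kcal/mol in electronic energy between the separate, relaxed molecules of the two sides at ωB97M-V/def2-TZVP//B3LYP-D3(BJ)/def2-SVP in the gas phase, then a reaction energy of -3.2 kcal/mol in electronic energy between the separate, relaxed molecules of the two sides at ωB97X-D/6-311+G(d,p)//B3LYP-D3(BJ)/def2-SVP in the gas phase, then a reaction energy of -2.1 kcal/mol in electronic energy between the separate, relaxed molecules of the two sides at M06-2X/def2-TZVP//B3LYP-D3(BJ)/def2-SVP in the gas phase.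

That leaves the third question, which we take level by level in the same order. In the opening case, going from B3LYP-D3(BJ)/def2-SVP to PBE0-D3(BJ)/def2-SVP//B3LYP-D3(BJ)/def2-SVP, in electronic energy in the gas phase, moves the barrier, counted from the reactant at its lowest located minimum, by 0.2 kcal/mol, which counts as about the same. In the second case, going from B3LYP-D3(BJ)/def2-SVP to PBE0-D3(BJ)/def2-TZVP//B3LYP-D3(BJ)/def2-SVP, in electronic energy in the gas phase, moves the barrier, counted from the reactant at its lowest located minimum, by 0.5 kcal/mol, which counts as about the same. In the third case, going from B3LYP-D3(BJ)/def2-SVP to ωB97M-V/def2-TZVP//B3LYP-D3(BJ)/def2-SVP, in electronic energy in the gas phase, moves the barrier, counted from the reactant at its lowest located minimum, by 0.5 kcal/mol, which counts as about the same. In the fourth case, going from B3LYP-D3(BJ)/def2-SVP to ωB97X-D/6-311+G(d,p)//B3LYP-D3(BJ)/def2-SVP, in electronic energy in the gas phase, moves the barrier, counted from the reactant at its lowest located minimum, by 0.4 kcal/mol, which counts as about the same. In the final case, going from B3LYP-D3(BJ)/def2-SVP to M06-2X/def2-TZVP//B3LYP-D3(BJ)/def2-SVP, in electronic energy in the gas phase, raises the barrier, counted from the reactant at its lowest located minimum, by 3.0 kcal/mol.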